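`N#CC[C@@H:7]1[CH:8]=[CH:3][S:6]1>>N#CC/[CH:7]=[CH:8]/[CH:3]=[S:6]`

`Brc1ccc([C@@H:7]2[CH:8]=[CH:3][S:6]2)cc1>>Brc1ccc(/[CH:7]=[CH:8]/[CH:3]=[S:6])cc1`

One class holds both reactions shown: taken from left to right as drawn, either one is a four-electron ring opening of a 2H-thiete.

The cyanomethyl member and the 4-bromophenyl member share the same four atoms at which bonds change: S6, C3, C8 and C7. Each left-hand side is a four-membered ring of one sulfur atom and three carbon atoms, with one carbon-carbon double bond. In that ring, S6 is bonded to C3 and C7, and the double bond joins C3 and C8. Each right-hand side is an open chain in the atom sequence C7, C8, C3, S6, with S6 at one end. S6-C7 is lost in both reactions, and no new connection between two atoms appears. S6-C3 rises to a double bond, C8-C7 rises to a double bond, and C3-C8 drops to a single bond. The one group that is changed sits directly on C7, on the left-hand side and on the right-hand side alike. In the cyanomethyl member, C7 carries a methylene carbon that bears the cyano group. In the 4-bromophenyl member, C7 carries a benzene ring with bromine at the ring position opposite C7.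

The structures of reactants and products were optimised once, at B3LYP-D3(BJ)/def2-SVP, and their harmonic frequencies come from that level too; both reaction energies are defined alike: the difference between the reactant and the product, each at its lowest located minimum, with the left-hand side subtracted; only the kind of energy changes; level and medium stay B3LYP-D3(BJ)/def2-SVP and the gas phase; two reaction energies within 1.0 kcal/mol of each other are too close to call; otherwise the more negative one is named as the lower; a molecule's zero-point-corrected energy takes in, beside the electronic energy, the energy that its harmonic vibrations keep at absolute zero.

Taken in electronic energy, the reaction energy is -8.7 kcal/mol in the cyanomethyl member's case and -14.5 kcal/mol in the 4-bromophenyl member's, so that the 4-bromophenyl member lies 5.8 kcal/mol lower.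

In the zero-point-corrected energy the reaction energy of the cyanomethyl member is -9.1 kcal/mol and that of the 4-bromophenyl member -14.4 kcal/mol: a difference of 5.3 kcal/mol, and the 4-bromophenyl member lies lower.

On paper, the 4-bromophenyl member's reaction forwards and the cyanomethyl member's backwards add up to an exchange, whose energy is the 4-bromophenyl member's reaction energy less the cyanomethyl member's.

Between electronic energy and the zero-point-corrected energy the shifts in reaction energy are -0.4 kcal/mol for the cyanomethyl member, +0.1 kcal/mol for the 4-bromophenyl member; with its sign, the difference is -5.8 kcal/mol before and -5.3 kcal/mol after the change, 0.5 kcal/mol apart.

In this class, where 35 pairs of 31 reactions are counted, by size, reaction energies shift by 0.1 kcal/mol in the median and differences change by 0.2 kcal/mol; eight in ten differences change by no more than 0.3 kcal/mol; ranking is possible in electronic energy for 26 pairs: in the zero-point-corrected energy the ranking comes out the same in 26, opposite in none, too close to call in none; that count includes this pair.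

If the pair is a new one of this class, take the difference in the zero-point-corrected energy to be its value in electronic energy: within 0.3 kcal/mol of that value eight times out of ten; the lower member stays the lower in 26 of 26 pairs that can be ranked; in this class one reaction energy alone shifts no more than a difference changes: 0.1 kcal/mol against 0.2 kcal/mol in the median; the accuracy of the harmonic treatment is not what these counts test.

Held against that rule, this pair's difference changes by 0.5 kcal/mol, outside the rule's 0.3 kcal/mol; the ranking is the same both times: the 4-bromophenyl member lies lower in electronic energy and in the zero-point-corrected energy.

How often such an estimate holds was counted on some computed cases of the class; for further cases it may hold less often.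

B3LYP-D3(BJ)/def2-SVP puts the electronic reaction energies too low: on the same geometries ωB97M-V/def2-TZVP gives -2.8 kcal/mol for the cyanomethyl member and -6.7 kcal/mol for the 4-bromophenyl member.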